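Look first at what the drawing gives you: `CC[C:5](=[O:9])/[C:7](COC)=[C:4](/C)[O:8][SiH3:1]>>CC/[C:5]([O:9][SiH3:1])=[C:7](\COC)[C:4](C)=[O:8]`. On the left a silyl group sits on O8, O8 sits on C4, and C4 carries a methyl group. O9 is a ketone oxygen on C5, and C5 carries an ethyl group. C7 stands between C4 and C5. Which bonds change? O9-Si1 forms and O8-Si1 breaks. In the drawing, O9-C5 drops to a single bond, C5-C7 rises to a double bond, C7-C4 drops to a single bond and C4-O8 rises to a double bond.

What have we changed? One group, the one on C7: methoxymethyl here, and 3-pyridyl in the other member, `CCC(=O)/C(=C(/C)O[SiH3])c1cccnc1`. The varied group sits on neither oxygen and on neither of their carbons. It stands next to both of those carbons.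

What would you guess from the structures alone? The forecaster reasoned that the ring nitrogen should leave the 3-pyridyl ring electron-poor. The forecaster pictured the carbon framework and both oxygens as one delocalised unit at the transition state. The ring should accept electron density from that unit and should stabilise the transition state. The methoxymethyl group was expected to behave close to a plain alkyl group. The forecaster expected the 3-pyridyl member to have the lower barrier. It guessed a gap held in check by a twisted ring.

The level is ωB97M-V/def2-TZVP//B3LYP-D3(BJ)/def2-SVP in the gas phase and the energies are given in electronic energy, unless something else is named; a barrier is counted from the reactant at its lowest located minimum. The blind forecast that the 3-pyridyl member would have the lower barrier does not hold: the barrier in electronic energy above the reactant at its lowest located minimum at ωB97M-V/def2-TZVP//B3LYP-D3(BJ)/def2-SVP in the gas phase for the methoxymethyl member, 3.0 kcal/mol, is lower than that for the 3-pyridyl member, 4.9 kcal/mol. On the size of the gap, the blind forecast of 1.5 kcal/mol for the gap by which the 3-pyridyl member would lie below the other, both barriers taken in electronic energy above the reactant at its lowest located minimum at ωB97M-V/def2-TZVP//B3LYP-D3(BJ)/def2-SVP in the gas phase, came out 3.4 kcal/mol too large. For this pair, the barrier in electronic energy above the reactant at its lowest located minimum at ωB97M-V/def2-TZVP//B3LYP-D3(BJ)/def2-SVP in the gas phase of the methoxymethyl member lies 1.9 kcal/mol below that of the 3-pyridyl member.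

Now go into each transition state, bond by bond. The charges are IAO charges and the bond orders are of Wiberg's kind, in the IAO basis, at B3LYP-D3(BJ)/def2-SVP. Take O9-Si1, the bond that forms, then O8-Si1, the bond that breaks, and then the charges on O9, O8 and Si1. What do you find when you set the two members side by side? The two members are about the same in the share of its change in bond order that O9-Si1 has made, the share of its change in bond order that O8-Si1 has made, the charge on O9, the charge on O8 and the charge on Si1, all at the transition state.

Where does each saddle point stand on the way from reactant to product? The transition state is central in both members.

And where does the step end, once both sides have relaxed? The reaction energy in electronic energy between the separate, relaxed molecules of the two sides at ωB97M-V/def2-TZVP//B3LYP-D3(BJ)/def2-SVP in the gas phase for the 3-pyridyl member, 0.2 kcal/mol, and that for the methoxymethyl member, -0.7 kcal/mol, are about the same.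

What about the two barriers at the level that built the geometries? The barrier in electronic energy above the reactant at its lowest located minimum at B3LYP-D3(BJ)/def2-SVP in the gas phase for the methoxymethyl member, 3.2 kcal/mol, is lower than that for the 3-pyridyl member, 4.8 kcal/mol.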